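`C[Si](C)(C)CO[C:4]([N:2](C)[SiH3:3])=[O:6]`

A: Start with the groups around the reacting atoms. N2 carries a methyl group and the silyl group whose silicon is Si3, a silicon with three hydrogens on it. N2 is also bonded to C4, the carbonyl carbon. C4 holds the carbonyl oxygen O6 and a second oxygen, and that second oxygen leads through a methylene group to a trimethylsilyl group.

B: Two silicon atoms in one molecule, then. Which one takes part?

A: The step as drawn runs `C[Si](C)(C)CO[C:4]([N:2](C)[SiH3:3])=[O:6]>>C[Si](C)(C)CO/[C:4](=[N:2]\C)[O:6][SiH3:3]`. The trimethylsilyl group and its methylene link appear unchanged on both sides. The silicon that changes partners is Si3.

B: Read the right-hand side for me. Where has Si3 ended up?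

A: On O6. Its bond to N2 is gone, and N2 keeps only its methyl group and C4. Si3-O6 forms and Si3-N2 breaks.

B: One bond forms and one breaks. What happens to the carbon between them?

A: N2-C4 rises to a double bond. C4-O6 drops to a single bond. The silyl group has passed from one end of the chain of N2, C4 and O6 to the other end.

B: And the oxygen that carries the methylene group?

A: It stays on C4 by a single bond on both sides, so that part of the molecule is a spectator as drawn. How high is the pass for this shift?

B: No structure was relaxed in a solvent: each number there rests on single points at the gas-phase geometries and is set against the gas phase; energies are electronic, at B3LYP-D3(BJ)/def2-SVP, the barrier counted from the minimum at the reactant end of the path; 0.5 kcal/mol or less counts as about the same.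

A: The silyl group keeps its three hydrogens on both sides as drawn.

B: For the shift of Si3 from N2 to O6, the calculation finds a barrier of 19.7 kcal/mol in the gas phase.

A: The methyl group stays on N2 on both sides as drawn.

B: For acetonitrile, the conductor-like model raises the barrier by 0.1 kcal/mol; SMD lowers it by 0.4 kcal/mol: both count as about the same as in the gas phase.

A: For toluene, the conductor-like model raises the barrier by 0.1 kcal/mol; SMD lowers it by 0.1 kcal/mol: both count as about the same as in the gas phase.

B: In the conductor-like model the barrier comes out about the same in acetonitrile and in toluene: 0.0 kcal/mol apart.

A: Charges are IAO charges.

B: The labelled atoms are N2, the nitrogen bearing the methyl group; Si3, the silicon of the silyl group; C4, the carbonyl carbon; and O6, the carbonyl oxygen: Si3-O6 forms, Si3-N2 breaks, N2-C4 rises to a double bond and C4-O6 drops to a single bond.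

A: At the transition state the labelled atoms bear about as much charge, signs aside, as at the reactant end of the path.

B: Take 100 steps computed alike whose labelled atoms bear about as much charge, signs aside, at the transition state: acetonitrile in the conductor-like model lowers the barrier in 47 of them, leaves it about the same in 35 and raises it in 18; this step is among the 35 with about the same barrier; in SMD acetonitrile leaves this step's barrier about the same.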